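`O=[CH:5][CH2:6]O.C[C:9](O)=[O:3]`

Start with the bonds C6-C9, C5-O3 and C6-C5 in this reaction: `O=[CH:5][CH2:6]O.C[C:9](O)=[O:3]>>C[C:9](O)([O:3][CH:5]=O)[CH2:6]O`. The steps classed with this one are steps that start from two molecules, taken from a public data set and computed anew; they share one pattern of bonds with it: a carbon-carbon bond forms, a carbon-oxygen bond forms, a carbon-carbon bond breaks and a carbon-oxygen double bond becomes a single bond. Membership goes by the changing bonds and by which of them share an atom, not by what else the molecules bear; the largest member has 10 non-hydrogen atoms.

What are you looking at? The left-hand molecule is glycolaldehyde, a chain of two carbons: C5 is the aldehyde carbon, carrying its doubly bonded oxygen and one hydrogen, and C6 is a methylene carbon carrying a hydroxyl group. Its partner is acetic acid, whose carboxyl carbon C9 carries a methyl group, a hydroxyl group and the carbonyl oxygen O3. What has to happen between them? C6-C5 breaks, which parts the aldehyde carbon from the methylene carbon. C6-C9 forms, C5-O3 forms, and C9-O3 drops to a single bond. Which atoms take part at the saddle point? C5, C6, C9 and O3 make up a ring of four atoms there. And what is new in the product? C9 is now a carbon with four single bonds: to its methyl group, to its hydroxyl group, to C6 with the hydroxyl group that C6 carries, and to O3. You will see that O3 links C9 to C5, which with its oxygen and hydrogen is now a formyl group, and that gives you a formate ester.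

Counted from the separated molecules: electronic energies, gas phase, geometries from B3LYP-D3(BJ)/def2-SVP throughout. This step's barrier is 61.4 kcal/mol at B3LYP-D3(BJ)/def2-SVP and 67.5 kcal/mol at ωB97M-V/def2-TZVP: it moves by +6.1 kcal/mol. Of its class 73 steps are computed alike: for them that move has a median of +3.8 kcal/mol, and eight of ten lie between +2.1 kcal/mol and +5.8 kcal/mol: this step lies over the upper end of that span. A next step of this class computed alike: its barrier at B3LYP-D3(BJ)/def2-SVP plus the class's median, give or take 2.0 kcal/mol, is what to expect at ωB97M-V/def2-TZVP: it held in eight of ten or more of these steps. Left as it stands, this step's 61.4 kcal/mol at B3LYP-D3(BJ)/def2-SVP lies 6.1 kcal/mol from its barrier at ωB97M-V/def2-TZVP; adding the median gives 65.2 kcal/mol and leaves 2.3 kcal/mol: outside the allowance. This step belongs to the 73 steps counted.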